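`C[C:3](=O)[CH:6](NN)[NH2:9]`

The ketone carbon C3 carries a methyl group and the carbonyl oxygen, and its third neighbour is C6, which bears a hydrogen, a hydrazinyl group and the amino nitrogen N9: `C[C:3](=O)[CH:6](NN)[NH2:9]>>C[CH:3]=O.[H]/[N:9]=[CH:6]\NN`. A class here gathers steps in which the same bonds change; in this step a carbon-hydrogen bond forms, a carbon-carbon bond breaks, a hydrogen-nitrogen bond breaks and a carbon-nitrogen single bond becomes a double bond; its fellow members are steps that start from one molecule, from two public data sets, recomputed here. The class takes in which changing bonds share an atom and leaves out all else in a structure; in size the members go up to 9 non-hydrogen atoms. The reactant is one molecule, an amino ketone, and the step cleaves it into two molecules. N9 carries two hydrogens, one of them H9, and the chain from H9 to C3 runs through H9-N9, C6-N9 and C3-C6. The C3-C6 bond breaks, and this separates the acetyl carbon from the carbon that bears both nitrogen substituents. The H9-N9 bond breaks as well, and H9 ends up on the acetyl carbon, where the C3-H9 bond forms. C6-N9 rises to a double bond. At the saddle point, C3, C6, N9 and H9 make up a ring of four atoms. The two products are acetaldehyde, `C[CH:3]=O`, in which C3 now bears the former H9 in place of C6, and `[H]/[N:9]=[CH:6]\NN`, in which C6 bears one hydrogen, the hydrazinyl group and a double bond to N9, and N9 bears one hydrogen. Both barriers count from the minimum at the reactant end of the path, at B3LYP-D3(BJ)/def2-SVP, with geometries and harmonic frequencies of that level, as an ideal gas at 298.15 K and 1 atm; in this class one molecule passes through the saddle point. From electronic to Gibbs free energy a barrier adds three changes: zero-point energy, thermal enthalpy, and entropy times minus the temperature. In electronic energy the barrier is 86.2 kcal/mol, in free energy 84.0 kcal/mol: this step's correction comes to -2.2 kcal/mol. Four in five of 163 counted steps of the class show a correction from -7.4 kcal/mol to -3.5 kcal/mol, median -5.2 kcal/mol; this step's correction lies over that range. To estimate a further step of this class, take 5.2 kcal/mol off its electronic barrier and expect to be within 2.2 kcal/mol, as for at least four in five counted steps. Tried on this step: 86.2 kcal/mol with 5.2 kcal/mol taken off comes to 81.0 kcal/mol; the calculation gives 84.0 kcal/mol: 3.0 kcal/mol off, outside the margin.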